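Let us put the starting molecule on the board and read it as drawn: `O=[C:2]1[O:4][CH:3]1[CH:5]=[CH2:1]`, or without the labels `C=CC1OC1=O`. We see a ring of three atoms, two carbons and one oxygen. Its members are C2, O4 and C3. C2 carries a carbonyl oxygen outside the ring, which bears no label. C3 carries a hydrogen and a vinyl group. The inner carbon of that vinyl group is C5, and its methylene end is C1. What does the opening step change here? In step 1 C2-C5 forms and C3-C5 and C2-O4 break.

We read that on the drawing, one atom after the other. The vinyl group is attached through C5. In the reactant C5 is bonded to C3; in the product it is bonded to C2. The ring oxygen O4 is bonded to both ring carbons in the reactant; in the product it is bonded to C3 alone. With C2-O4 broken the small ring is gone, while the two former ring carbons remain bonded to each other. C3-O4 rises to a double bond. No bond to hydrogen changes in this step. What we get is `O=[C:2]([CH:3]=[O:4])[CH:5]=[CH2:1]`, plainly `C=CC(=O)C=O`. It is an open chain: C2 is a ketone carbon, with the formyl group of C3 and O4 on one side and the vinyl group on the other.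

Between these two drawings we have one further picture, the saddle point. There the reacting atoms form a ring of four atoms. Which of its two carbon partners does C5 sit closer to, and how wide has the gap between C2 and O4 become? The optimised structure has lengths of 1.85 Å for C3-C5 and 2.32 Å for C2-O4 and 1.96 Å for C2-C5 at the saddle point of step 1. A word on the measures we use next: bond orders are Wiberg bond orders in the IAO basis and charges are IAO charges, at B3LYP-D3(BJ)/def2-SVP on the data set's geometries. For the vinyl carbon and its two partners we find C3-C5 with a bond order of 0.48 at the saddle point of step 1 and C2-C5 with a bond order of 0.40. On the oxygen side the calculation has C2-O4 with a bond order of 0.22, and beside it C3-O4 with a bond order of 1.48.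

An atom keeps its label through the whole chain. Among like atoms of a molecule, which one carries a label on is our convention, no finding.

Now we take the open chain as the reactant of the second step. C2 has three neighbours in it: its unlabelled oxygen, C3 and C5. C1 is the methylene end of the vinyl group. What changes next? In step 2 C1-C3 forms and C3-C2 breaks. This time the group that changes its place of attachment is the formyl group, C3 with its hydrogen and O4. In the reactant it is attached at C2; in the product it is attached at C1. The three carbons C1, C5 and C2 answer in the drawing. C1-C5 drops to a single bond, and C5-C2 rises to a double bond. The product is `O=[C:2]=[CH:5][CH2:1][CH:3]=[O:4]`, plainly `O=C=CCC=O`. In it C2 has two neighbours, its oxygen and C5, and is doubly bonded to each of them. C1 is a methylene group that stands between C5 and the formyl carbon C3. No ring is drawn in this molecule, and no bond to hydrogen has changed in this step either.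

At this saddle point, too, the reacting atoms form a ring of four atoms. How does C3 sit between its two partners there? We find lengths of 1.96 Å for C3-C2 and 2.02 Å for C1-C3 at the saddle point of step 2. The formyl carbon is tied in by C3-C2 with a bond order of 0.39 and C1-C3 with a bond order of 0.44. In the three-carbon frame the computed values are C1-C5 with a bond order of 1.24 and C5-C2 with a bond order of 1.22.

From the first structure to the last, by the labels: C2-C5 and C1-C3 are there at the end and were not at the start; C3-C5, C2-O4 and C3-C2 were there at the start and are not at the end.

So much for the drawings. How high do the two saddle points lie?

The energies are electronic energies, without zero-point or thermal corrections; the level is B3LYP-D3/TZVP, the medium the gas phase; a barrier counts from the molecule before its step, optimised on its own. The RGD1 data set reports no path followed from any of these saddle points at a DFT level: it tied each to its reaction by a trained classifier; the energies, at B3LYP-D3/TZVP, are the set's; the bond orders and charges, at B3LYP-D3(BJ)/def2-SVP on its geometries, are ours. The data set lists steps 1 and 2 in the opposite direction: there the side told here as the reactant is listed as the product, and the barrier told here is counted from the data set's own energies of the saddle point and of that side.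

No number here says that a molecule would take this road. Each step stands in the data set as an entry of its own, and we have laid them end to end: one entry's product is the next entry's reactant, and its energies in the two entries agree within 0.05 kcal/mol. The profile in kcal/mol, heights counted from the starting molecule: step 1, a barrier of 46.0 to a saddle point at 46.0, product at -14.9; step 2, a barrier of 66.3 to a saddle point at 51.4, product at -16.0.

Consider the molecule in the middle of the board: the way on from the product of step 1, 66.3 kcal/mol to get over step 2's saddle point, is higher than the way back, 60.8 kcal/mol to get over step 1's. Now the right-hand structure: the end of this chain lies 16.0 kcal/mol below the starting molecule. For the second saddle point we write it out: the product of step 1 lies 14.9 kcal/mol below the starting molecule; step 2's barrier is 66.3 kcal/mol; so its saddle point lies 51.4 kcal/mol above the starting molecule. On the top of our drawing: no point of this chain lies higher than the saddle point of step 2, 51.4 kcal/mol above the starting molecule. And to close: judged by electronic energy, step 2 is the slowest step of this chain: its barrier, 66.3 kcal/mol, is the largest, and it is also the largest rise to any later saddle point.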